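Let us put the two reactants side by side on the board and read what sits where. The hydroxy member is `C[C:9](C)([OH:4])/[C:2](O)=[CH:7]/N`, the methyl member is `C/[C:2](=[CH:7]\N)[C:9](C)(C)[OH:4]`. In each, C9 is a tertiary carbon with two methyl groups and the hydroxy oxygen O4. C2 is bonded to C9 and doubly bonded to C7, and C7 bears the amino group. In the products, `C[C:9](C)=[C:2](O)[C@@H:7](N)[OH:4]` and `C[C:2]([CH:7](N)[OH:4])=[C:9](C)C`, O4 is bonded to C7. Between the two drawings C7-O4 forms and C9-O4 breaks, C2-C7 drops to a single bond, and C9-C2 rises to a double bond. The four atoms C9, C2, C7 and O4 make up the ring of the transition state.

What do we change? Only the group on C2: hydroxy in one member, methyl in the other. C2 neither gains nor gives up a bond to O4; it is the middle carbon, bonded to both carbons that do.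

What would one expect from the drawings alone? The forecaster pictured a bridged transition state with positive character on the three carbons and negative character on O4. It reasoned that a group on the middle carbon would do little for that positive charge by conjugation. The forecaster thought that the hydroxy group on C2 would sit beside O4 and could stabilise it through its own hydrogen, most of all at the transition state, where the charge on O4 was expected to peak. The methyl group was expected to offer no such help. The forecaster concluded that the hydroxy member would have the lower barrier by a moderate margin.

Now we need energies, and we fix the convention once: barriers are counted from the reactant as the data set optimised it on its own; unless something else is named they are given in electronic energy, in the gas phase, at B3LYP-D3/TZVP. The energies are the RGD1 data set's own, at B3LYP-D3/TZVP; the set assigned each saddle point to its reaction with a trained classifier and reports no path followed from any of them at a DFT level; bond orders and charges are ours, at B3LYP-D3(BJ)/def2-SVP on the data set's geometries.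

For the pair of barriers the calculation gives this result: the barrier in electronic energy at B3LYP-D3/TZVP in the gas phase (above the reactant as the data set optimised it on its own) of the hydroxy member lies 3.4 kcal/mol above that of the methyl member. On which member lies below the other: the blind forecast that the hydroxy member would have the lower barrier does not hold: the barrier in electronic energy at B3LYP-D3/TZVP in the gas phase (above the reactant as the data set optimised it on its own) for the hydroxy member, 51.5 kcal/mol, is higher than that for the methyl member, 48.1 kcal/mol. On the size of the gap: the blind forecast of 3.0 kcal/mol for the gap by which the hydroxy member would lie below the other, both barriers taken in electronic energy at B3LYP-D3/TZVP in the gas phase (above the reactant as the data set optimised it on its own), came out 6.4 kcal/mol too large.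

Next we look at each saddle point, and for that we need one definition: bond orders are Wiberg bond orders in the IAO basis, at B3LYP-D3(BJ)/def2-SVP on the data set's geometries. The bond that breaks sits on C9, next to the varied position. In the hydroxy member, C9-O4 is further along than C7-O4 at the transition state of the hydroxy member, and C7-O4 at the transition state of the hydroxy member, 2.38 Å, and C9-O4, 2.35 Å, are about the same. In the methyl member, at the transition state of the methyl member, C7-O4 is less advanced than C9-O4, and C7-O4 at the transition state of the methyl member, 2.35 Å, and C9-O4, 2.34 Å, are about the same. Setting the two saddle points against each other, the calculation finds that the two members are about the same in the C7-O4 distance, the C9-O4 distance, the mean share of their change in bond order that the two forming and breaking bonds have made and the synchronicity, all at the transition state. On its position, the transition state is central in both members. That leaves the two product sides, where the calculation finds that the reaction energy in electronic energy at B3LYP-D3/TZVP in the gas phase (between the molecules of the two sides, each as the data set optimised it on its own) for the methyl member, 1.8 kcal/mol, is higher than that for the hydroxy member, -0.4 kcal/mol.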